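Look at the two starting materials as drawn before thinking about anything else. The first is `C/[N:4]=[N+:5](\C)[N-:2]c1c(F)c(F)c(F)c(F)c1F`, a chain of three nitrogens. At one end sits N4, with a methyl group on it and a double bond to the middle nitrogen, N5. N5 has its own methyl group and the formal plus charge. At the other end sits N2, with the formal minus charge and a pentafluorophenyl ring. The second is `Cl[C:1]#[CH:8]`, a terminal alkyne: C1 carries the chlorine and C8 carries the hydrogen. So the two ends of the chain carry different groups, the two ends of the alkyne do too, and that creates the choice.

The ends of the chain add across the triple bond and a five-membered ring closes, built from N4, N5, N2, C1 and C8 either way. The atoms are the same on both paths; the pairing is what changes. On path 2, N4-C1 and N2-C8 form, which gives `C[N:4]1[C:1](Cl)=[CH:8][N:2](c2c(F)c(F)c(F)c(F)c2F)[N:5]1C`, with the chlorine-bearing carbon joined to the methyl-bearing N4 and the hydrogen-bearing carbon joined to the aryl-bearing N2. On path 1, N4-C8 and N2-C1 form, which gives `C[N:4]1[CH:8]=[C:1](Cl)[N:2](c2c(F)c(F)c(F)c(F)c2F)[N:5]1C`, with the chlorine-bearing carbon joined to the aryl-bearing N2. On both paths N4-N5 drops to a single bond and C1-C8 drops to a double bond.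

The forecaster reasoned that the negative end N2 would be the main source of electrons, even with the fluorinated ring draining some of that density. The forecaster thought that the lone pairs on chlorine would push density into the triple bond and, mistakenly, that this would make C8 the better accepting end, when such donation in fact makes C8 more electron-rich. The forecaster reasoned that N2 should therefore pair with C8 and N4 with C1. The forecaster argued that path 1 would force the aryl-bearing N2 onto the chlorine-bearing C1. The forecaster judged that the two largest groups would then sit side by side in path 1, whereas it expected the chlorine to land beside the small methyl group in path 2. The forecaster expected that path 2 would have the lower barrier, and it guessed at the size of the gap as well.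

Energies are given in electronic energy at ωB97M-V/def2-TZVP//B3LYP-D3(BJ)/def2-SVP in the gas phase, unless something else is named, and a barrier is counted from the separated molecules. On the order of the barriers, the blind forecast that path 2 would have the lower barrier holds: the barrier in electronic energy above the separated molecules at ωB97M-V/def2-TZVP//B3LYP-D3(BJ)/def2-SVP in the gas phase on path 1, 19.3 kcal/mol, is higher than that on path 2, 16.0 kcal/mol. The blind forecast of 2.5 kcal/mol for the gap by which path 2 would lie below the other, both barriers taken in electronic energy above the separated molecules at ωB97M-V/def2-TZVP//B3LYP-D3(BJ)/def2-SVP in the gas phase, came out 0.8 kcal/mol too small, which counts as a hit.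

In the calculation, the barrier in electronic energy above the separated molecules at ωB97M-V/def2-TZVP//B3LYP-D3(BJ)/def2-SVP in the gas phase of path 2 lies 3.3 kcal/mol below that of path 1, and path 2 is favoured over path 1, of the paths computed.

Next come the transition states. In each of them the reacting atoms form a ring of five atoms. For reading them, bond orders are Wiberg bond orders in the IAO basis and charges are IAO charges, at B3LYP-D3(BJ)/def2-SVP. The transition state is early in both paths. The next question is how much has happened by that point at the forming bonds and at the end nitrogens. The two paths are about the same in the mean share of their change in bond order that the two forming bonds have made, the charge on N4 and the charge on N2, all at the transition state. For the balance of the ring closure, the synchronicity at the transition state of path 2, 0.88, is larger than that at the transition state of path 1, 0.70.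

The two alkyne carbons give a second contrast. Path 2 carries a charge of -0.10 e on C1 at the transition state of path 2 and a charge of -0.24 e on C8. Path 1 carries a charge of -0.15 e on C1 at the transition state of path 1 and a charge of -0.20 e on C8.

Now the two finished rings. The reaction energy in electronic energy between the separate, relaxed molecules of the two sides at ωB97M-V/def2-TZVP//B3LYP-D3(BJ)/def2-SVP in the gas phase on path 1, -58.0 kcal/mol, and that on path 2, -58.2 kcal/mol, are about the same.

Last comes a second pair of barriers. The barrier in electronic energy above the separated molecules at B3LYP-D3(BJ)/def2-SVP in the gas phase on path 2, 9.4 kcal/mol, is lower than that on path 1, 12.5 kcal/mol.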